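`[CH:6]#[N+:1][S-:3].CC/[CH:4]=[CH:7]/C=O>>CC[C@@H:4]1[CH:6]=[N:1][S:3][C@H:7]1C=O`

`[CH:6]#[N+:1][S-:3].CO/[CH:4]=[CH:7]/C=O>>CO[C@H:4]1[CH:6]=[N:1][S:3][C@@H:7]1C=O`

One class holds both reactions shown: taken from left to right as drawn, either one is a 1,3-dipolar cycloaddition of a nitrile sulfide to an alkene.

One group separates the two reactions: an ethyl group in the ethyl member, and a methoxy group, joined through its oxygen, in the methoxy member. On the left-hand side of each stands a nitrile sulfide, with C6 triply bonded to N1, N1 bonded to S3, a positive charge on N1 and a negative charge on S3. Beside it stands an unsaturated aldehyde, with C4 double-bonded to C7 and the aldehyde group on C7. On the right-hand side of each stands one neutral molecule, built on a five-membered ring of C4, C6, N1, S3 and C7. The right-hand side has two bonds that the left-hand side lacks: C6-C4 and S3-C7. C4-C7 drops to a single bond, and C6-N1 is a double bond there. No bond between these atoms breaks. The changed group sits on C4 on both sides, directly on an atom whose bonds change.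

A difference of 1.0 kcal/mol or less is too close to call; above that, the lower reaction energy is the more negative or less positive one; the reaction energies compared are electronic ones, for the gas phase; either member's reaction energy is a difference between the separate, relaxed molecules of the two sides: right-hand side less left-hand side; at neither level is a structure relaxed again: reactants and products stand as optimised at B3LYP-D3(BJ)/def2-SVP.

Taken at B3LYP-D3(BJ)/def2-SVP, the reaction energy is -42.5 kcal/mol in the ethyl member's case and -33.5 kcal/mol in the methoxy member's; the difference comes to 9.0 kcal/mol, and the lower value belongs to the ethyl member.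

The ethyl member has a reaction energy of -49.6 kcal/mol at ωB97M-V/def2-TZVP, the methoxy member one of -41.7 kcal/mol; the two differ by 7.9 kcal/mol, with the ethyl member the lower.

The methoxy member's reaction energy less the ethyl member's equals the energy of an exchange on paper, in which the methoxy member's reaction runs forwards and the ethyl member's backwards.

On going from B3LYP-D3(BJ)/def2-SVP to ωB97M-V/def2-TZVP the reaction energy of the ethyl member shifts by -7.1 kcal/mol, the one of the methoxy member by -8.2 kcal/mol; the difference between the two changes by 1.1 kcal/mol, from +9.0 kcal/mol to +7.9 kcal/mol.

The count for this class covers 1,131 pairs built from 621 reactions: the median sizes are 7.4 kcal/mol for the shift of a reaction energy and 0.5 kcal/mol for the change of a difference; in eight pairs out of ten the change stays at 1.1 kcal/mol or less; 879 pairs can be ranked at B3LYP-D3(BJ)/def2-SVP, and at ωB97M-V/def2-TZVP the ranking is unchanged in 798, reversed in none and lost, as too close, in 81; this pair was itself counted.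

If the pair is a new one of this class, take the difference at ωB97M-V/def2-TZVP to be its value at B3LYP-D3(BJ)/def2-SVP: within 1.1 kcal/mol of that value eight times out of ten; the lower member stays the lower in 798 of 879 pairs that can be ranked; the 0.5 kcal/mol of a difference compares with 7.4 kcal/mol for a reaction energy on its own: at least double; whether either level is right in itself, these counts do not say.

The rule, applied to this pair, misses by 1.1 kcal/mol, within the 1.1 kcal/mol allowed; and the ethyl member keeps the lower reaction energy from B3LYP-D3(BJ)/def2-SVP to ωB97M-V/def2-TZVP.

How often such an estimate holds was counted on some computed cases of the class; for further cases it may hold less often.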